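As drawn, the step reads `C1C[C:8](=[O+:1][O-:6])C1.N#CCC[NH2:5]>>N#CCC[NH:5][C:8]1([O:1][OH:6])CCC1`. The first molecule on the left holds a four-membered carbon ring. C8 is the ring atom that bears no hydrogen; two ring methylene groups stand next to it, and it carries O1 by a double bond. O1 bears a formal positive charge and carries the terminal O6, which bears a formal negative charge. The second molecule has N5 at one end of a chain: two methylene groups lead from N5 to the cyano group, and N5 bears two hydrogens, H5 among them. As drawn, from left to right, this step is an addition of an N-H bond across a carbonyl oxide. On the right, C8 carries N5 and O1, O6 bears the former H5, and N5 keeps its chain and its other hydrogen. So C8-N5 forms and O6-H5 forms, N5-H5 breaks, and C8-O1 drops to a single bond. The ring and the cyano group are drawn alike on both sides.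

Throughout, unless something else is named, barriers are counted from the complex of the two partners and given in electronic energy, in the gas phase, at B3LYP-D3(BJ)/def2-SVP. The bond orders are of Wiberg's kind, in the IAO basis and the charges are IAO charges.

Where on the path does the transition state lie? The transition state comes at 20% of the stretch of the path in which the bonds change. How high does that saddle point stand? The calculation gives a 2.8 kcal/mol barrier above the complex of the two partners, in electronic energy at B3LYP-D3(BJ)/def2-SVP in the gas phase. Beside it stands a 3.5 kcal/mol barrier above the complex of the two partners, in electronic energy at ωB97M-V/def2-TZVP//B3LYP-D3(BJ)/def2-SVP in the gas phase. What do the three bonds look like at that point? 20% into the stretch of the path in which the bonds change, the electronic energy at B3LYP-D3(BJ)/def2-SVP in the gas phase stands at 2.8 kcal/mol above the complex of the two partners; C8-N5 is 2.15 Å long (bond order 0.28), O6-H5 is 1.86 Å long (0.10), N5-H5 is 1.04 Å long (0.81). How far have the forming and breaking bonds come there? Early or late is judged here by the bond orders: on average the three forming and breaking bonds have come 14% of their way at the transition state (early under 40%, late over 60%), which makes it early; the place on the way, in per cent of the stretch, is a second measure. Which has come further there, C8-N5 or N5-H5? C8-N5 is further along than N5-H5 at the transition state. And O6-H5 against C8-N5? At the transition state, O6-H5 is less advanced than C8-N5. And N5-H5 against O6-H5? At the transition state, N5-H5 and O6-H5 are about equally far along.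

Do O6-H5 and N5-H5 change together or one after the other? Along the path O6-H5 and N5-H5 change together. And how do N5-H5 and C8-N5 stand to each other? Along the path N5-H5 lags behind C8-N5. The path runs in one stage.

N5 is the atom to look at next, with C8 on one side and H5 on the other. 49% into the stretch of the path in which the bonds change, the electronic energy at B3LYP-D3(BJ)/def2-SVP in the gas phase stands at 2.2 kcal/mol below the complex of the two partners; C8-N5 is 1.77 Å long (bond order 0.65), O6-H5 is 1.54 Å long (0.25), N5-H5 is 1.13 Å long (0.65). O6 and H5 are the atoms to look at further on. 99% into that stretch the energy stands at -33.3 kcal/mol; C8-N5 is 1.45 Å long (bond order 0.99), O6-H5 is 0.99 Å long (0.79), N5-H5 is 1.95 Å long (0.08). At 99% of that stretch the path is not yet at its end: the energy there lies 3.2 kcal/mol above the minimum at the product end of the path. The calculation gives a reaction energy that comes to -36.5 kcal/mol between the minima at the two ends of the path, in electronic energy at B3LYP-D3(BJ)/def2-SVP in the gas phase.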